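Which bonds have to be made and broken in `CN(C)C(=O)[C:1](/[CH:6]=[N:5]/C)=[N+:7]=[N-:2]>>CN(C)C(=O)[c:1]1[cH:6][n:5](C)[n:2][n:7]1`? The step drawn here, read from left to right, is a ring closure of an alpha-diazoimine to a 1,2,3-triazole. The drawing has one bond to make, N5-N2, and zero to break. Where do those two atoms stand in the reactant? They are the two ends of an open chain. N5 is the imine nitrogen, double-bonded to C6 and carrying a methyl group, and N2 is the terminal nitrogen of the diazo group, with a formal negative charge. Its neighbour N7 has a formal positive charge and a double bond to C1 as drawn. What does C1 carry? It has three partners: N7, C6 and the carbonyl carbon of the dimethylamide group. C6 carries one hydrogen. Now look at the product, a five-membered ring that runs C1, C6, N5, N2, N7 and back to C1, with zero formal charges. In that ring, N5-C6 and C1-N7 drop to single bonds and C6-C1 gains double-bond character. N5 now has three partners: C6, N2 and the methyl carbon. Barriers are told in electronic energy, at B3LYP-D3(BJ)/def2-SVP; every structure stays as optimised in the gas phase; a solvent model changes the energy alone; every barrier is taken from the reactant at its lowest located minimum. This step has a barrier of 6.0 kcal/mol in a conductor-like polarizable continuum model of acetonitrile and one of 5.6 kcal/mol in the SMD (solvation model based on density) continuum model of acetonitrile; that makes a shift of -0.4 kcal/mol. Taking the 92 counted steps of the class together, the barrier shifts by a median of -0.6 kcal/mol, in eight of ten steps by -0.7 kcal/mol to -0.4 kcal/mol; this step is one of the counted; it lies at the upper edge of that span. When a further step of the class is taken up, take 0.6 kcal/mol off the value in the conductor-like model of acetonitrile, and the result estimates that step's barrier in the SMD model of acetonitrile; the margin that goes with the estimate is 0.2 kcal/mol, the span's greatest distance from the median; the margin is as wide as the shift scatters in the class and says nothing of a model's accuracy. For the step at hand, 6.0 kcal/mol less 0.6 kcal/mol gives 5.4 kcal/mol; in the SMD model of acetonitrile the calculation finds 5.6 kcal/mol, so that 0.2 kcal/mol lies between the two, inside the margin; without the 0.6 kcal/mol of the rule the gap is 0.4 kcal/mol.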